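Exam question: for the step `C[c:7]1[nH][cH:5][c:2](N)[c:4]1O>>C[C:7]12N[CH:5]1[C:2](N)=[C:4]2O`, which bonds change, and what barrier does the calculation give for it and allow for a next step of its class?

The reactant `C[c:7]1[nH][cH:5][c:2](N)[c:4]1O` is a pyrrole whose ring nitrogen bears a hydrogen and is flanked by C7 and C5. C7 carries a methyl group and C5 a hydrogen; next to them, C4 carries a hydroxyl group and C2 an amino group, with C4 bonded to C7 and C2 bonded to C5. This step is classed by the bonds that change in it: a carbon-carbon bond forms, an aromatic carbon-carbon bond becomes a double bond, two aromatic carbon-carbon bonds become single bonds and two aromatic carbon-nitrogen bonds become single bonds; the other members are steps that start from one molecule, taken from two public data sets and computed anew, that share this pattern. Membership goes by the changing bonds and by which of them share an atom, not by what else the molecule bears; the largest member has 9 non-hydrogen atoms.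

In the drawn form of the pyrrole, C4-C7 and C2-C5 are the double bonds and C4-C2 is the single bond between them. C7 and C5 are both bonded to the ring nitrogen, and a new bond, C7-C5, forms across it. C4-C7 drops to a single bond, C2-C5 drops to a single bond, and C4-C2 rises to a double bond. The product `C[C:7]12N[CH:5]1[C:2](N)=[C:4]2O` is a bicycle: a three-membered ring of C7, C5 and the nitrogen shares C7-C5 with a four-membered ring of C7, C5, C2 and C4. C7 now bears the methyl group, the nitrogen, C4 and C5, all by single bonds; C5 bears its hydrogen, the nitrogen, C2 and C7. The hydroxyl group and the amino group now stand on the two ends of the new double bond, C4 and C2.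

Gas phase, electronic energies, barriers from the minimum at the reactant end of the path; the geometries come from B3LYP-D3(BJ)/def2-SVP. Between B3LYP-D3(BJ)/def2-SVP and ωB97M-V/def2-TZVP this step's barrier moves by -2.4 kcal/mol: from 95.3 kcal/mol to 92.9 kcal/mol. That move has a median of -2.7 kcal/mol in its class (60 steps computed alike) and runs from -3.5 kcal/mol to -1.8 kcal/mol in eight of ten: this step lies inside that span. With the median of the class added, the barrier at B3LYP-D3(BJ)/def2-SVP met the one at ωB97M-V/def2-TZVP within 0.9 kcal/mol in eight of ten or more of the counted steps; the same sum and allowance serve for a next step computed alike. With nothing added this step's barriers at B3LYP-D3(BJ)/def2-SVP and at ωB97M-V/def2-TZVP lie 2.4 kcal/mol apart; the sum with the median, 92.6 kcal/mol, is 0.3 kcal/mol off, within the allowance. This step is itself among the 60 steps counted.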